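`C[c:7]1[n:8][n:3][cH:6][n:5][n:10]1.[CH:9]#[CH:1]>>C[C@@:7]12[N:8]=[N:3][C@@H:6]([N:5]=[N:10]1)[CH:1]=[CH:9]2`

`C[c:7]1[n:8][n:3][cH:6][n:5][n:10]1.CC[C:9]#[CH:1]>>CC[C:9]1=[CH:1][C@@H:6]2[N:3]=[N:8][C@@:7]1(C)[N:10]=[N:5]2`

As drawn, from left to right, either reaction is a Diels-Alder reaction of an azine with an alkyne.

The azine is the same in the hydrogen member and the ethyl member: a six-membered ring of four nitrogen atoms and two carbon atoms, running C7, N8, N3, C6, N5, N10. C7 carries a methyl group and C6 a hydrogen atom. The partner in each member is an alkyne with the triple bond C9-C1, and C1 carries a hydrogen atom in both. Two bonds form in each reaction, C7-C9 and C6-C1, so the alkyne spans the ring from one ring carbon to the other. No bond breaks as drawn. C9-C1 becomes a double bond; C7-N8, C7-N10, N5-C6 and N3-C6 each drop to a single bond; N8-N3 and N10-N5 each rise to a double bond. The one change lies on C9, which carries a hydrogen atom in the hydrogen member and an ethyl group in the ethyl member. The varied group thus sits directly on an atom that gains a bond. Each product is bicyclic: C7 and C6 are the bridgeheads, linked by three two-atom bridges, N8-N3, N10-N5 and C9-C1, each drawn as a double bond. The methyl group remains on C7, and the ethyl group stands on the alkene carbon next to that bridgehead.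

No structure is optimised anew for either level: the geometries are those of B3LYP-D3(BJ)/def2-SVP; the barriers are given in electronic energy, in the gas phase; for either member a barrier is the height above the separated molecules; no lower barrier is named where the two lie within 1.0 kcal/mol. At M06-2X/def2-TZVP, the hydrogen member has a barrier of 17.4 kcal/mol and the ethyl member one of 18.6 kcal/mol: the two lie 1.2 kcal/mol apart, and the hydrogen member has the lower barrier. At ωB97M-V/def2-TZVP the barrier is 17.9 kcal/mol for the hydrogen member and 18.8 kcal/mol for the ethyl member: the two lie 0.9 kcal/mol apart, too close to call. The change from M06-2X/def2-TZVP to ωB97M-V/def2-TZVP moves the hydrogen member's barrier by +0.5 kcal/mol and the ethyl member's by +0.2 kcal/mol: the gap (the ethyl member's barrier less the hydrogen member's) goes from +1.2 kcal/mol to +0.9 kcal/mol and so moves by 0.3 kcal/mol. For the 150 pairs counted in this class, which 119 reactions make up, barriers move by 0.3 kcal/mol in the median, gaps by 0.4 kcal/mol, each taken without its sign; in eight of ten pairs the gap moves by 0.7 kcal/mol at most; of the 62 pairs with a called gap at M06-2X/def2-TZVP the order is the same at ωB97M-V/def2-TZVP for 49, the other way round for none and too close to call for 13; this pair is one of those counted. As for a further pair of this class, the gap at ωB97M-V/def2-TZVP is estimated as the gap at M06-2X/def2-TZVP, plus or minus 0.7 kcal/mol in eight cases of ten; the barriers themselves move no further in this class: 0.3 kcal/mol in the median against 0.4 kcal/mol; none of these numbers says how accurate either level is. This pair's gap moves by 0.3 kcal/mol, within the allowance of 0.7 kcal/mol; and the order that is called at M06-2X/def2-TZVP cannot be called at ωB97M-V/def2-TZVP.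

How often such an estimate holds was counted on some computed cases of the class; for further cases it may hold less often.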